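The ring of atoms in which the bonds change can be traced through the labels of the reaction `FC(F)(F)[C:8]([CH:7]=[CH2:2])=[O:9].CCO[CH:1]=[CH2:3]>>CCO[C@@H:1]1[O:9][C:8](C(F)(F)F)=[CH:7][CH2:2][CH2:3]1`. The step drawn here, read from left to right, is a hetero-Diels-Alder reaction of a heterodiene with an alkene.

The heterodiene is `[CH2:2]=[CH:7][C:8](=[O:9])C(F)(F)F`, trifluoromethyl vinyl ketone, and the alkene is `[CH2:3]=[CH:1]OCC`, ethyl vinyl ether. Four atoms of the ketone take part. O9 is the carbonyl oxygen, doubly bonded to C8; C8 is singly bonded to C7; and C7 is doubly bonded to C2. C2 is a methylene end, and C7 carries one hydrogen. C8 bears the trifluoromethyl group, whose carbon is attached directly to this reacting atom, while its three fluorine atoms stand one atom further out. Two atoms of the ether take part, joined by a double bond. C3 is a methylene end, and C1 carries one hydrogen and the ethoxy group, attached through the ether oxygen. That ether oxygen stays outside the set of reacting atoms.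

The two molecules are joined at both ends of the heterodiene. C2-C3 forms between the two methylene ends, and O9-C1 forms between the carbonyl oxygen and the carbon bearing the ethoxy group. No pair of atoms bonded in the reactants comes apart. The remaining changes are changes of order. C2-C7 drops to a single bond, C8-O9 drops to a single bond, and C3-C1 drops to a single bond. C7-C8 rises to a double bond.

The product is `CCO[C@H:1]1[CH2:3][CH2:2][CH:7]=[C:8](C(F)(F)F)[O:9]1`, which has a six-membered ring with O9 as its one ring oxygen. In this ring C1 carries two oxygen atoms, O9 and the oxygen of the ethoxy group, along with one hydrogen and C3, and it is a stereocentre as drawn. C8 keeps the trifluoromethyl group and now stands between O9 and C7. C2 and C3 are adjacent methylene groups of the ring. At the saddle point the reacting atoms O9, C8, C7, C2, C3 and C1 form a ring of six atoms, and the transition state is exo.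

Energies are electronic, at B3LYP-D3(BJ)/def2-SVP in the gas phase, counted from the complex of the two partners; how far a bond has come means the share made of its change in Wiberg bond order between the path's two ends. The step has a barrier of 10.1 kcal/mol and a reaction energy of -34.5 kcal/mol. At the saddle point C2-C3 measures 2.05 Å (bond order 0.46) and O9-C1 measures 2.46 Å (bond order 0.14). 30%: so far, on the mean, the two forming bonds have come at the saddle point; over 165 steps of the class, computed alike, the median is 35%, and the middle eight tenths run from 28% to 42%: this step lies inside that span. These steps split at their median reaction energy, -29.0 kcal/mol: the more downhill half has its saddle points at a median of 30%, the other half at 39%: in this class the bonds have come less far at the saddle points of the more downhill steps; this step is of the more downhill half. Its class beside two others computed alike, in the order of their median reaction energies; each gives that median and the median of how far the bonds have come at the saddle points: 274 steps of the kind a retro-Diels-Alder loss of dinitrogen from a 3,6-dihydropyridazine to a diene: -31.5 kcal/mol, 38%; this step's own class, 165 steps: -29.0 kcal/mol, 35%; 152 steps of the kind a [1,5]-sigmatropic shift of a silyl group around a cyclopentadiene ring: +1.4 kcal/mol, 51%. In 63 of every 100 steps of this step's class the bond that stands in C2-C3's place is further along at the saddle point than the one in O9-C1's, in 0 the other way round; in 37 the two are level or no call can be made; in this step C2-C3 is the further along. Eight of ten or more of the steps of this step's class keep within 7 points of its median; allow for as much on a next step of the class; less far the more downhill that next step is.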